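The phenyl member: `[F:2][C:7][F:5].CC(C)(c1ccccc1)[C:8]#[CH:1]>>CC(C)(c1ccccc1)[C:8]1=[CH:1][C:7]1([F:2])[F:5]`

The 4-(trifluoromethyl)phenyl member: `[F:2][C:7][F:5].CC(C)(c1ccc(C(F)(F)F)cc1)[C:8]#[CH:1]>>CC(C)(c1ccc(C(F)(F)F)cc1)[C:8]1=[CH:1][C:7]1([F:2])[F:5]`

Read from left to right, both reactions drawn here are of one class: each is an addition of a singlet carbene to an alkyne (a cyclopropene forms).

Both reactions share the same carbene and the same reacting unit of the alkyne. The carbene carbon C7 carries two fluorine atoms, F2 and F5. The alkyne is terminal: C1 bears a hydrogen atom, and C8, its triple-bonded neighbour, bears a quaternary carbon that holds two methyl groups and an aromatic ring. In both reactions two bonds form, C7-C1 and C7-C8, so C7 ends up attached to both alkyne carbons. As drawn, no bond breaks; C1-C8, a triple bond in the alkyne, is a double bond in the product. F2 and F5 stay on C7, and the hydrogen atom stays on C1. The phenyl member has an unsubstituted benzene ring on the quaternary carbon. The 4-(trifluoromethyl)phenyl member has a trifluoromethyl group on that ring, at the position opposite the ring carbon joined to the quaternary carbon. This one changed group sits on no atom that gains a bond and on no neighbour of such an atom: six bonds separate its carbon from C8. Each product is a cyclopropene, a three-membered ring with one double bond.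

The two barriers have the same kind of zero: the separated molecules; each structure is optimised at B3LYP-D3(BJ)/def2-SVP, and the harmonic frequencies are computed on it at the same level; at 1.0 kcal/mol or less a gap counts as too close to call; every barrier below is computed at B3LYP-D3(BJ)/def2-SVP in the gas phase; the free energies are for 298.15 K, each molecule taken as an ideal gas at 1 atm; the free energy, unlike the electronic energy, counts that two separate molecules give up free motion to reach one saddle point. In electronic energy the calculation gives 5.7 kcal/mol for the phenyl member and 4.1 kcal/mol for the 4-(trifluoromethyl)phenyl member: the 4-(trifluoromethyl)phenyl member has the lower barrier, by 1.6 kcal/mol. The phenyl member comes to a barrier of 17.4 kcal/mol in free energy, the 4-(trifluoromethyl)phenyl member to one of 16.7 kcal/mol, a gap of 0.7 kcal/mol: too close to call. The phenyl member's barrier moves by +11.7 kcal/mol from electronic energy to free energy, the 4-(trifluoromethyl)phenyl member's by +12.6 kcal/mol; with its sign, as the 4-(trifluoromethyl)phenyl member's barrier less the phenyl member's, the gap reads -1.6 kcal/mol and then -0.7 kcal/mol: a move of 0.9 kcal/mol. Over 79 counted pairs, made of 36 reactions of this class, barriers move by 11.8 kcal/mol in the median, gaps by 0.2 kcal/mol, each taken without its sign; in eight of ten pairs the gap moves by 0.5 kcal/mol at most; the order that is called in electronic energy, in 33 pairs, stands in free energy in 30, is turned round in none and is too close to call in 3; the count takes in this pair too. Should a further pair of this class come up, carry the gap over from electronic energy to free energy unchanged and allow 0.5 kcal/mol, which covers eight cases of ten; against a gap's 0.2 kcal/mol, a barrier's own median move is 11.8 kcal/mol: twice as much or more; these numbers leave aside how near the harmonic treatment comes to the truth. With 0.9 kcal/mol, the move of this pair's gap lies beyond the allowance of 0.5 kcal/mol; the order of the two is called in electronic energy and too close to call in free energy.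

How often such an estimate holds was counted on some computed cases of the class; for further cases it may hold less often.

Outside that comparison, on the same geometries, the more reliable ωB97M-V/def2-TZVP gives electronic barriers of 12.2 kcal/mol for the phenyl member and 11.4 kcal/mol for the 4-(trifluoromethyl)phenyl member.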